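Which bonds between the labelled atoms have to be broken, and which change their order, in `Brc1ccc([C:9]2=[CH:4][C@@H:1]3O[C@H:2]2[CH:5]=[CH:7]3)cc1>>Brc1ccc([C:9]#[CH:4])cc1.o1[cH:1][cH:7][cH:5][cH:2]1`, and what barrier does the calculation give for this step?

As drawn, from left to right, this step is a retro-Diels-Alder loss of an alkyne from a 7-oxanorbornadiene to a furan.

The bonds to be broken are C1-C4 and C2-C9. No bond arises between atoms that are unbonded in the reactant, and the remaining changes lie in the order of four bonds already present. The reactant is a bicycle with C1 and C2 as its bridgeheads, each carrying one hydrogen. Three bridges join these two atoms: a single oxygen atom, a two-carbon bridge through C4 and C9, and a two-carbon bridge through C7 and C5. Each carbon bridge holds one double bond. C1 is bonded to C4 and C7, and C2 is bonded to C9 and C5. The oxygen, the bridgeheads and either carbon bridge make up a five-membered ring; the two carbon bridges and the bridgeheads make up a six-membered ring. C4, C5 and C7 each carry one hydrogen, and C9 carries a phenyl ring with bromine in the para position. The two breaks divide the bicycle into two molecules. The ring of the oxygen with C1, C7, C5 and C2 remains as the furan: C1-C7 rises to a double bond, C5-C2 rises to a double bond, and C7-C5 drops to a single bond. In the other molecule, C9-C4 rises to a triple bond, giving a terminal alkyne with its hydrogen on C4 and the bromophenyl group on C9.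

Both barriers are electronic energies in the gas phase, counted from the reactant at its lowest located minimum, on geometries from B3LYP-D3(BJ)/def2-SVP.

-1.6 kcal/mol: by so much this step's barrier moves from B3LYP-D3(BJ)/def2-SVP, 35.2 kcal/mol, to B3LYP-D3(BJ)/def2-TZVP, 33.6 kcal/mol.

Eight of ten of the 153 steps of its class computed alike show a move between -2.4 kcal/mol and -1.2 kcal/mol, with a median of -1.6 kcal/mol: this step lies inside that span.

For a next step of this class computed alike: add the class's median to the barrier at B3LYP-D3(BJ)/def2-SVP and allow for 0.8 kcal/mol: so near the sum came to the barrier at B3LYP-D3(BJ)/def2-TZVP in eight of ten or more of these steps.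

On this step itself 35.2 kcal/mol with the median added gives 33.6 kcal/mol, 0.0 kcal/mol from the 33.6 kcal/mol at B3LYP-D3(BJ)/def2-TZVP: within that allowance. This step's barrier is better taken from ωB97M-V/def2-TZVP, which on the same geometries gives 41.8 kcal/mol.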